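The reaction `C/[N:5]=[N+:8](\C)[N-:7]c1ccc(Br)cc1.Br[C:1]#[CH:4]>>C[N:5]1[N:8](C)[N:7](c2ccc(Br)cc2)[C:1](Br)=[CH:4]1` joins a chain of three nitrogens to bromoacetylene. In the chain, N5 and N8 each bear a methyl group, N8 carries the formal positive charge, and N7 carries the formal negative charge and the 4-bromophenyl group. In the alkyne, C1 bears the bromine and C4 the hydrogen. Two bonds form, N5-C4 and N7-C1, and they close a ring of five atoms. The second member of the pair starts from `C/[N:5]=[N+:8](\C)[N-:7]C(=O)C(F)(F)F`, with a trifluoroacetyl group on N7 in place of the 4-bromophenyl group. The varied group thus stands directly on an atom that gains a bond.

The forecaster reasoned that the step should be controlled by the filled orbital of the nitrogen chain meeting the empty orbital of the alkyne. Charge kept on N7 should then speed the reaction, and charge drained from it should slow it. A trifluoroacetyl group was expected to draw charge from N7 onto oxygen and to lower the filled orbital. The forecaster argued that this delocalization would have to be largely given up in forming the bond to C1. The 4-bromophenyl ring was thought to be a far weaker acceptor that would leave the charge on N7. The forecaster concluded that the 4-bromophenyl member would have the lower barrier. It reasoned that a carbonyl attached right at the reacting nitrogen would open a clear gap between the two members.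

What follows is electronic energy at ωB97M-V/def2-TZVP on geometries from B3LYP-D3(BJ)/def2-SVP in the gas phase wherever nothing else is named, with each barrier counted from the separated molecules. The blind forecast that the 4-bromophenyl member would have the lower barrier does not hold: the barrier in electronic energy above the separated molecules at ωB97M-V/def2-TZVP//B3LYP-D3(BJ)/def2-SVP in the gas phase for the trifluoroacetyl member, 13.6 kcal/mol, is lower than that for the 4-bromophenyl member, 15.2 kcal/mol. On the size of the difference, the blind forecast of 5.0 kcal/mol for the gap by which the 4-bromophenyl member would lie below the other, both barriers taken in electronic energy above the separated molecules at ωB97M-V/def2-TZVP//B3LYP-D3(BJ)/def2-SVP in the gas phase, came out 6.6 kcal/mol too large. In the calculation, the barrier in electronic energy above the separated molecules at ωB97M-V/def2-TZVP//B3LYP-D3(BJ)/def2-SVP in the gas phase of the 4-bromophenyl member lies 1.6 kcal/mol above that of the trifluoroacetyl member.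

The group that was changed stands on N7. The bond to ask about next is N7-C1. At this bond, N7-C1 at the transition state of the 4-bromophenyl member, 2.34 Å, is longer than that bond at the transition state of the trifluoroacetyl member, 2.28 Å. The other new bond, at the opposite end of the chain, comes next: N5-C4 at the transition state of the 4-bromophenyl member, 2.03 Å, is shorter than that bond at the transition state of the trifluoroacetyl member, 2.10 Å. Within each member the two new bonds can be set side by side: N5-C4 at the transition state of the 4-bromophenyl member, 2.03 Å, is shorter than N7-C1, 2.34 Å, and N5-C4 at the transition state of the trifluoroacetyl member, 2.10 Å, is shorter than N7-C1, 2.28 Å. Bond orders are Wiberg bond orders in the IAO basis, at B3LYP-D3(BJ)/def2-SVP. On that scale, the two members are about the same in the share of its change in bond order that N5-C4 has made and the share of its change in bond order that N7-C1 has made, all at the transition state. The transition state is early in both members. At the end of the step, the reaction energy in electronic energy between the separate, relaxed molecules of the two sides at ωB97M-V/def2-TZVP//B3LYP-D3(BJ)/def2-SVP in the gas phase for the trifluoroacetyl member, -62.8 kcal/mol, is lower than that for the 4-bromophenyl member, -60.4 kcal/mol. For comparison, the barrier in electronic energy above the separated molecules at B3LYP-D3(BJ)/def2-SVP in the gas phase for the trifluoroacetyl member, 7.8 kcal/mol, is lower than that for the 4-bromophenyl member, 11.1 kcal/mol.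

Does the N5-C4 distance at the transition state go along with the barrier in this pair?

In this pair the lower barrier in electronic energy above the separated molecules at ωB97M-V/def2-TZVP//B3LYP-D3(BJ)/def2-SVP in the gas phase goes with the longer N5-C4 distance at the transition state.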